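What stands on the reacting atoms at the start? The step as drawn is `[CH:1]#[CH:7].C[BH:6]C>>C[B:6](C)[CH:1]=[CH2:7]`.

As drawn, from left to right, this step is a hydroboration of an alkyne by a free monomeric borane, boron and hydrogen adding to one side over four centres.

Which molecules stand on the left? One is ethyne, `[CH:1]#[CH:7]`, with C1 and C7 joined by a triple bond and one hydrogen on each carbon. The other is dimethylborane, `C[BH:6]C`, in which B6 bears two methyl groups and the hydrogen H6.

Which molecule stands on the right? There is a single one, dimethyl(vinyl)borane, `C[B:6](C)[CH:1]=[CH2:7]`. Its vinyl group is made of C1 and C7, with boron on C1 and a methylene end at C7, where H6 is one of the two hydrogens.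

Which bonds are new, and which are gone? Two bonds form: C1-B6 and C7-H6. One bond breaks: B6-H6. C1-C7, a triple bond in ethyne, is a double bond in the product.

Does the drawing tell the two carbons apart? In ethyne C1 and C7 carry the same substituent, and only the labels mark which one takes boron.

Everything here is at B3LYP-D3(BJ)/def2-SVP in the gas phase, the geometries and harmonic frequencies too; the class is one in which two molecules become one; a reaction energy here is the product side's energy less the reactant side's, taken between the separate, relaxed molecules of the two sides; 298.15 K, every species an ideal gas at 1 atm.

A correction of +13.3 kcal/mol leads from this step's reaction energy of -55.9 kcal/mol in electronic energy to -42.6 kcal/mol in free energy.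

+9.4 kcal/mol is the entropy term by itself: two freely moving molecules have become one, which trades translation and rotation for vibration; the rest of the correction, +3.9 kcal/mol, is zero-point energy and thermal enthalpy.

Across all classes, over 22,021 computed steps in which two molecules become one (none larger than 28 non-hydrogen atoms), the corrections centre on a median of +18.1 kcal/mol, with four in five between +16.1 kcal/mol and +19.7 kcal/mol; for a similar step of a class not counted here: add 18.1 kcal/mol to its electronic reaction energy; margin 2.0 kcal/mol. That count is mostly of cycloadditions, though, and a whole class of any kind can lie outside its margin, often at about 15 kcal/mol.

For the 104 steps counted in this class alone the correction has a median of +15.4 kcal/mol and spans +13.8 kcal/mol to +16.6 kcal/mol in four cases of five; the step told here stands under that range.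

Knowing the class sharpens the estimate: add 15.4 kcal/mol to the electronic reaction energy of a further step to reach the one in free energy, margin 1.6 kcal/mol (how far that range reaches from its median); the two margins come from how far the corrections scatter; the error of the level itself is in neither.

The coarser rule, worked on this step, gives -37.8 kcal/mol where the calculation has -42.6 kcal/mol: 4.8 kcal/mol apart, outside the coarser rule's margin of 2.0 kcal/mol.

By the class's median, -55.9 kcal/mol plus 15.4 kcal/mol, the estimate for this step is -40.5 kcal/mol: a gap of 2.1 kcal/mol to the computed -42.6 kcal/mol, outside the class's margin of 1.6 kcal/mol; of the two the class's rule lands nearer.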